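`C[C:4]1=[C:5](c2ccccc2F)[C@H:7]2CC[C@@H:6]1[C:1]2=[O:3]`

The carbonyl carbon C1, double-bonded to O3, links the ring carbons C6 and C7. Each of these two carbons also carries a hydrogen and a methylene group of the two-carbon bridge. C7 stands next to C5, which bears the ortho-fluorophenyl group, and C6 stands next to C4, which bears the methyl group. C4 and C5 share the ring double bond. The reaction as drawn is `C[C:4]1=[C:5](c2ccccc2F)[C@H:7]2CC[C@@H:6]1[C:1]2=[O:3]>>C[C:4]1=[CH:6]CC[CH:7]=[C:5]1c1ccccc1F.[C-:1]#[O+:3]`.

The step drawn here, read from left to right, is a cheletropic loss of carbon monoxide from a cyclic ketone to a diene.

In the drawing, C7-C1 and C6-C1 break, C7-C5 and C4-C6 rise to a double bond, C1-O3 rises to a triple bond, and C5-C4 drops to a single bond. C1 and O3 depart as one small molecule, and a six-membered ring remains. How high is the barrier of this step? What becomes of that number as the kind of energy changes, and from which point on the path is it counted?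

Unless something else is named, barriers are counted from the reactant at its lowest located minimum and given in electronic energy, in the gas phase, at ωB97M-V/def2-TZVP//B3LYP-D3(BJ)/def2-SVP. In the calculation, the step faces a 39.6 kcal/mol barrier in electronic energy above the reactant at its lowest located minimum at ωB97M-V/def2-TZVP//B3LYP-D3(BJ)/def2-SVP in the gas phase.

The zero-point term comes next, and with it the step faces a 37.0 kcal/mol barrier in electronic energy with zero-point energy above the reactant at its lowest located minimum at ωB97M-V/def2-TZVP//B3LYP-D3(BJ)/def2-SVP in the gas phase. For the correction on its own, going from electronic energy to electronic energy with zero-point energy at B3LYP-D3(BJ)/def2-SVP in the gas phase lowers the barrier, counted from the reactant at its lowest located minimum, by 2.6 kcal/mol.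

The enthalpy of activation is the enthalpy of the transition state minus that of the reactant. The computed value is a 37.5 kcal/mol barrier in enthalpy above the reactant at its lowest located minimum at ωB97M-V/def2-TZVP//B3LYP-D3(BJ)/def2-SVP in the gas phase. For this correction on its own, going from electronic energy to enthalpy at B3LYP-D3(BJ)/def2-SVP in the gas phase lowers the barrier, counted from the reactant at its lowest located minimum, by 2.1 kcal/mol.

Free energy is the following kind, and here the step faces a 36.3 kcal/mol barrier in free energy (harmonic, 1 atm) above the reactant at its lowest located minimum at ωB97M-V/def2-TZVP//B3LYP-D3(BJ)/def2-SVP in the gas phase. For its correction, going from electronic energy to free energy (harmonic, 1 atm) at B3LYP-D3(BJ)/def2-SVP in the gas phase lowers the barrier, counted from the reactant at its lowest located minimum, by 3.3 kcal/mol.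

The low modes can be treated separately, which brings a 36.5 kcal/mol barrier in free energy (low modes after Grimme, 1 atm) above the reactant at its lowest located minimum at ωB97M-V/def2-TZVP//B3LYP-D3(BJ)/def2-SVP in the gas phase. For that correction, going from electronic energy to free energy (low modes after Grimme, 1 atm) at B3LYP-D3(BJ)/def2-SVP in the gas phase lowers the barrier, counted from the reactant at its lowest located minimum, by 3.1 kcal/mol.

What of the standard state? The harmonic treatment then brings a 36.3 kcal/mol barrier in free energy (harmonic, 1 M) above the reactant at its lowest located minimum at ωB97M-V/def2-TZVP//B3LYP-D3(BJ)/def2-SVP in the gas phase. The treatment of the low modes brings a 36.5 kcal/mol barrier in free energy (low modes after Grimme, 1 M) above the reactant at its lowest located minimum at ωB97M-V/def2-TZVP//B3LYP-D3(BJ)/def2-SVP in the gas phase.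

Where else can the count begin? The minimum at the reactant end of the path is a starting point of its own, and from it the calculation has a 39.3 kcal/mol barrier in electronic energy above the minimum at the reactant end of the path at ωB97M-V/def2-TZVP//B3LYP-D3(BJ)/def2-SVP in the gas phase.

Where does the step lead? The step has a reaction energy that comes to 7.3 kcal/mol in electronic energy between the minima at the two ends of the path at ωB97M-V/def2-TZVP//B3LYP-D3(BJ)/def2-SVP in the gas phase. The path shows a reaction energy that comes to 9.4 kcal/mol in electronic energy between the minima at the two ends of the path at B3LYP-D3(BJ)/def2-SVP in the gas phase.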